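`C=CC[N+:9](=[CH2:4])[O-:3].CC(=O)N[CH:1]=[CH2:6]>>C=CC[N:9]1[CH2:4][CH2:6][C@H:1](NC(C)=O)[O:3]1`

`C=CC[N+:9](=[CH2:4])[O-:3].C1CC1[CH:1]=[CH2:6]>>C=CC[N:9]1[CH2:4][CH2:6][C@@H:1](C2CC2)[O:3]1`

The two reactions drawn here belong to one class: read from left to right, each is a 1,3-dipolar cycloaddition of a nitrone to an alkene.

One group is changed between the two structures: the acetamido member carries an acetamido group on C1 of the alkene, joined through its nitrogen, and the cyclopropyl member carries a cyclopropyl group on C1, a three-membered carbon ring joined through one of its carbons. The nitrone is the same molecule in both reactions. Its N9 holds the positive charge and bears an allyl group, its O3 holds the negative charge, and N9 is double-bonded to the methylene carbon C4. The other partner in each case is an alkene with a double bond between C1 and the methylene carbon C6, and C1 bears the one substituent. Two bonds form: C4-C6 and O3-C1. C4-N9 drops to a single bond, and so does C6-C1. No bond breaks as drawn, and the double bond of the allyl group stays untouched. The changed group therefore sits directly on a reacting atom, one end of the new O3-C1 bond. Each product is a saturated five-membered ring of N9, C4, C6, C1 and O3, with the allyl group on N9 and the changed group on C1.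

For either member a barrier is the height above the separated molecules; no lower barrier is named where the two lie within 1.0 kcal/mol; the numbers compared are electronic energies in the gas phase; each structure is the one optimised at B3LYP-D3(BJ)/def2-SVP, whatever the level of its energy. The members are compared by their endo transition states, and the exo ones are left out.

At B3LYP-D3(BJ)/def2-SVP one finds a barrier of 4.8 kcal/mol for the acetamido member and of 7.4 kcal/mol for the cyclopropyl member; the gap is 2.6 kcal/mol, and the lower barrier is the acetamido member's.

At ωB97M-V/def2-TZVP, the acetamido member has a barrier of 11.9 kcal/mol and the cyclopropyl member one of 12.8 kcal/mol, a gap of 0.9 kcal/mol: too close to call.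

The acetamido member's barrier moves by +7.1 kcal/mol from B3LYP-D3(BJ)/def2-SVP to ωB97M-V/def2-TZVP, the cyclopropyl member's by +5.4 kcal/mol; the cyclopropyl member's barrier less the acetamido member's makes a gap of +2.6 kcal/mol before the change and of +0.9 kcal/mol after, a move of 1.7 kcal/mol.

For the 153 pairs counted in this class, which 197 reactions make up, the same change of level moves a barrier by 5.3 kcal/mol in the median and a pair's gap by 0.6 kcal/mol, sizes without sign; eight of ten gaps move by 1.2 kcal/mol or less; among the 94 pairs with a called gap at B3LYP-D3(BJ)/def2-SVP the order is the same at ωB97M-V/def2-TZVP for 70, the other way round for none and too close to call for 24; the count holds this pair too.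

Where a further pair of the class comes in, what the gap is at B3LYP-D3(BJ)/def2-SVP serves as the estimate at ωB97M-V/def2-TZVP, and 1.2 kcal/mol is what eight of ten keep within; a single barrier is another matter: its median move, 5.3 kcal/mol, is at least twice the gap's, 0.6 kcal/mol; none of these numbers says how accurate either level is.

Here the gap moves by 1.7 kcal/mol and so lies beyond the 1.2 kcal/mol that eight of ten keep; the acetamido member has the lower barrier at B3LYP-D3(BJ)/def2-SVP; at ωB97M-V/def2-TZVP the two are too close to call.

How often such an estimate holds was counted on some computed cases of the class; for further cases it may hold less often.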